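How high is the barrier of this cobalt step? Begin with the drawing, which holds everything we may use.

`[CoH:6]<-1(<-[CH:5](=[CH2:3]1)CSC1C(C=C(C(C=1)=O)NCCN1C(NCC1)=O)=O)(<-[C-:1]#[O+])(<-[C-]#[O+])<-[P:4](C)(C)C>>[Co:6](<-[P:4](C)(C)C)(<-[C-]#[O+])(<-[C-:1]#[O+])[C@@H:5]([CH3:3])CSC1=CC(C(=CC1=O)NCCN1CCNC1=O)=O`

The step is a hydride shift from cobalt to the end carbon of a bound alkene. The metal is Co6, and at the start it carries the hydride H6 and the alkene C5-C3, held side-on through both carbons. The tether on C5 runs through a sulfur to a quinone ring, whose amino side chain ends in a cyclic urea. The origin of energies and coordinates is OrbMol v2, a neural network potential; OrbMol v2 imitates ωB97M-V/def2-TZVPD, and a small network trained at that level on like steps corrected geometries and energies alike. What else sits on the metal? The ligands of Co6 at the start include trimethylphosphine and two carbon monoxide ligands, and C1 belongs to one of the carbon monoxide ligands.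

The end drawing shows C5 as an alkyl carbon on cobalt with a defined configuration, and C3 as a methyl group carrying the former H6. Which atoms take part? C3-H6 forms, and Co6-H6 and Co6-C3 pass into an agostic contact. Does C3 part from the metal once the hydrogen has moved? It is not drawn, but at the end H6 and C3 are still held by Co6, an agostic contact.

The drawing leaves further questions open. How does the alkene lie against the hydride? At the start the alkene lies across the line from Co6 to H6, and at the transition state it is still partly turned. Where does the phosphine stand? On Co6, P4 starts opposite H6, and at the end it stands beside H6. What spin state do the structures carry? All three points were calculated as singlets.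

Now follow the moving hydrogen along the path. C3-H6 is 1.59 Å in the transition structure and 1.16 Å in the product form. Co6-H6 is 1.46 Å in the reactant form, 1.49 Å at the saddle point and 1.76 Å in the product form. Co6-C3 is 2.04 Å in the reactant form, 2.07 Å in the transition structure and 2.21 Å in the product form. What becomes of the alkene bond itself? C5-C3 moves from 1.40 Å in the reactant form to 1.42 Å in the transition state and to 1.50 Å in the product form. How firmly is C5 held? Co6-C5 is 2.01 Å at the saddle point and 1.95 Å in the product form. What frames the hydrogen in transit? The angle C5-Co6-H6 measures 83° in the transition structure, and at the saddle point the angle Co6-H6-C3 comes to 84°. What does the carbon monoxide on C1 do meanwhile? Co6-C1 is 1.77 Å in the reactant form, 1.80 Å in the transition state and 1.75 Å in the product form.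

Now the energies, which answer the opening question. The measure is gas-phase electronic energy, from the first minimum. The step takes a climb of 12.0 kcal/mol to the saddle point. One initial conformer stands behind the barrier. The step ends 1.0 kcal/mol above its start, and the product form faces a barrier of 11.0 kcal/mol for the way back. Zero-point energy is not part of the electronic energies, while a hydrogen moves in this step. Just this one step of the cycle was computed. Forms with the ligands rearranged were not computed. No other reactive group of the molecule was examined. The drawing fixed which carbon ends on cobalt, and the calculation did not choose it.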